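Notes for later on this one. Start at the reactant end of the path, with two separate molecules and no bond between them. One is `CCC[C:9]#[N+:1][N-:3]C`. Reading along it: a propyl chain on C9, C9 triply bonded to N1, N1 bonded to N3, and a methyl group on N3. N1 carries the formal positive charge and N3 the formal negative charge. The other is `[CH2:7]=[O:5]`, a single carbon C7 doubly bonded to O5, with two hydrogens on C7.

The product is `CCC[C:9]1=[N:1][N:3](C)[CH2:7][O:5]1`. Go round its ring: C9, N1, N3, C7, O5, and back to C9, five atoms in all. The propyl chain is still on C9, the methyl group is still on N3, and the formal charges are gone. C9 ends up bonded to N1, O5 and the propyl chain. N3 ends up bonded to N1, C7 and the methyl group. C9 and N3 are the two ends of the three-atom chain, and C7 and O5 are the two atoms of the double bond, so a chain of three and a pair of two make up the five ring atoms.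

Comparing the two sides, two new bonds must form: C9-O5 and N3-C7. O5-C7 drops to a single bond. C9-N1 drops to a double bond. N1-N3 is drawn single on both sides.

The step drawn here, read from left to right, is a 1,3-dipolar cycloaddition of a nitrile imine to a carbonyl group.

Conventions for the rest of these notes come next. Energies are given in electronic energy at B3LYP-D3(BJ)/def2-SVP in the gas phase and a barrier is counted from the complex of the two partners, unless something else is named. The bond orders are of Wiberg's kind, in the IAO basis. Along the path the bonds change in one stage.

On the way up, the pairs to watch are C9 with O5 and N3 with C7, and here the point at 25% of the stretch of the path in which the bonds change has an electronic energy at B3LYP-D3(BJ)/def2-SVP in the gas phase of 2.9 kcal/mol above the complex of the two partners, with 2.46 Å for C9-O5 (bond order 0.08), 2.24 Å for N3-C7 (0.23).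

Where does the transition state lie? 41% of the stretch of the path in which the bonds change lies before the transition state.

How high is the barrier? The calculation has a 3.9 kcal/mol barrier above the complex of the two partners, in electronic energy at B3LYP-D3(BJ)/def2-SVP in the gas phase. Beside it stands a 3.8 kcal/mol barrier above the complex of the two partners, in electronic energy at ωB97M-V/def2-TZVP//B3LYP-D3(BJ)/def2-SVP in the gas phase.

How far have the forming bonds come at the saddle point? Early or late is judged here by the bond orders: on average the two forming bonds have come 24% of their way at the transition state (early under 40%, late over 60%), which makes it early; the place on the way, in per cent of the stretch, is a second measure.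

Past the saddle point, back to C9-O5 and N3-C7 once more, where the point at 97% of the stretch of the path in which the bonds change has an electronic energy at B3LYP-D3(BJ)/def2-SVP in the gas phase of 39.7 kcal/mol below the complex of the two partners, with 1.52 Å for C9-O5 (bond order 0.91), 1.52 Å for N3-C7 (0.95). The point at 97% of that stretch is not the path's end: its energy stands 10.5 kcal/mol above the minimum at the product end of the path. The calculation gives a reaction energy that comes to -50.2 kcal/mol between the minima at the two ends of the path, in electronic energy at B3LYP-D3(BJ)/def2-SVP in the gas phase.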